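Notes to self, bonds to track in `O=[N+]([O-])c1ccc([C:6]2=[C:5](F)[C:8](=[O:7])[C:10](=[O:9])[O:1]2)cc1>>[O+:9]#[C-:10].O=[N+]([O-])c1ccc([C:6](=[O:1])[C:5](F)=[C:8]=[O:7])cc1`: O1-C10 breaks and C10-C8 breaks. The reactant is a five-membered ring with one oxygen in it. C6 carries the aryl ring with its nitro group, C5 carries fluorine, C8 and C10 are the two carbonyl carbons, and O1 closes the ring between C6 and C10. Losing both bonds frees C10 with O9 as carbon monoxide. The remaining fragment opens to a chain: O1-C6 rises to a double bond, C8-C5 rises to a double bond, and C5-C6 drops to a single bond, while in the departing carbon monoxide C10-O9 rises to a triple bond.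

As drawn, from left to right, this step is a loss of carbon monoxide from a furan-2,3-dione to an alpha-oxoketene.

Open questions for this saddle point: how high is the climb, which of the several numbers called the barrier am I quoting, and from where does the count start?

To fix the reference, energies are given in electronic energy at ωB97M-V/def2-TZVP//B3LYP-D3(BJ)/def2-SVP in the gas phase and a barrier is counted from the reactant at its lowest located minimum, unless something else is named. The climb comes out as a 32.3 kcal/mol barrier at ωB97M-V/def2-TZVP//B3LYP-D3(BJ)/def2-SVP in the gas phase, in electronic energy, above the reactant at its lowest located minimum.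

Now walk through the kinds of energy, one at a time, keeping the same saddle point throughout. Zero-point energy goes in next. That version of the number is a 29.2 kcal/mol barrier at ωB97M-V/def2-TZVP//B3LYP-D3(BJ)/def2-SVP in the gas phase, in electronic energy with zero-point energy, above the reactant at its lowest located minimum. The next rung is enthalpy. Here the calculation has a 30.1 kcal/mol barrier at ωB97M-V/def2-TZVP//B3LYP-D3(BJ)/def2-SVP in the gas phase, in enthalpy, above the reactant at its lowest located minimum.

The quantity that comes next is the one a rate at a given temperature depends on: the cost of reaching the saddle point with heat and thermal motion counted in. For this step the computed value is a 27.6 kcal/mol barrier at ωB97M-V/def2-TZVP//B3LYP-D3(BJ)/def2-SVP in the gas phase, in free energy (harmonic, 1 atm), above the reactant at its lowest located minimum.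

What about the treatment of low modes? Swapping that treatment gives a 28.1 kcal/mol barrier at ωB97M-V/def2-TZVP//B3LYP-D3(BJ)/def2-SVP in the gas phase, in free energy (low modes after Grimme, 1 atm), above the reactant at its lowest located minimum.

The standard state is the last item on the ladder, so I change it for both free energies. The harmonic treatment now gives a 27.6 kcal/mol barrier at ωB97M-V/def2-TZVP//B3LYP-D3(BJ)/def2-SVP in the gas phase, in free energy (harmonic, 1 M), above the reactant at its lowest located minimum. With the Grimme treatment, the entry is a 28.1 kcal/mol barrier at ωB97M-V/def2-TZVP//B3LYP-D3(BJ)/def2-SVP in the gas phase, in free energy (low modes after Grimme, 1 M), above the reactant at its lowest located minimum.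

Next question: where else can the count begin? This path has a zero of its own at its reactant end. Counted from there, the climb comes out as a 32.3 kcal/mol barrier at ωB97M-V/def2-TZVP//B3LYP-D3(BJ)/def2-SVP in the gas phase, in electronic energy, above the minimum at the reactant end of the path.

Where does the step lead? The step has a reaction energy of 20.5 kcal/mol at ωB97M-V/def2-TZVP//B3LYP-D3(BJ)/def2-SVP in the gas phase, in electronic energy, between the minima at the two ends of the path. The path also has a reaction energy of 27.4 kcal/mol at B3LYP-D3(BJ)/def2-SVP in the gas phase, in electronic energy, between the minima at the two ends of the path.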